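`C/[N:1]=[C:3](\C(F)(F)F)[O:7][c:6]1ccc(-c2ccco2)cc1`

Drawn from left to right, with the methyl group on N1, the trifluoromethyl group on C3 and the aryl group on O7: `C/[N:1]=[C:3](\C(F)(F)F)[O:7][c:6]1ccc(-c2ccco2)cc1>>C[N:1]([C:3](C(F)(F)F)=[O:7])[c:6]1ccc(-c2ccco2)cc1`. As drawn, from left to right, this step is a Chapman rearrangement.

The left-hand molecule is an aryl imidate. C3 has three neighbours: N1 through a double bond, O7 through a single bond, and the carbon of the trifluoromethyl group. N1 carries the methyl group and has no hydrogen. O7 bridges C3 and C6, and C6 is a carbon of a benzene ring. Neither C3 nor C6 has a hydrogen either. The two ring carbons flanking C6 each carry a hydrogen. At the position para to C6 the benzene ring bears a furan ring, joined through the furan carbon next to the furan oxygen. Counting the rings as drawn: one of six atoms, one of five.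

Four bonds change, all among N1, C3, O7 and C6. C6-O7 breaks and C6-N1 forms, so the ring carbon C6 now bears N1 in place of O7. O7-C3 rises to a double bond, which makes O7 a carbonyl oxygen with C3 as its sole neighbour. C3-N1 drops to a single bond in the same step, and N1 now bears three carbons: the methyl carbon, C3 and C6. The right-hand molecule is a tertiary amide, with the trifluoromethyl group on its carbonyl carbon. The furan ring, the benzene ring and the para link between them are the same on both sides.

In this class one molecule passes through the saddle point; level, geometries and harmonic frequencies: B3LYP-D3(BJ)/def2-SVP, gas phase; both barriers count from the reactant at its lowest located minimum.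

The energy that vibrations keep at absolute zero, the zero-point energy, differs between starting point and saddle point: that difference is added.

A correction of -1.9 kcal/mol leads from 43.8 kcal/mol in electronic energy to 41.9 kcal/mol with zero-point energy.

127 reactions counted for the class: a median correction of -1.7 kcal/mol, four in five between -1.9 kcal/mol and -1.4 kcal/mol.

A margin of 0.3 kcal/mol around the electronic barrier less 1.7 kcal/mol took in at least four in five of these reactions: keep it for a further reaction.

43.8 kcal/mol less 1.7 kcal/mol leaves 42.1 kcal/mol; computed: 41.9 kcal/mol; the gap, 0.2 kcal/mol, lies inside the margin.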